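Read the labels in `C[O:5][C:7][O:1]C.CN(C)C(=O)[C:6](C)=[CH2:3]>>CN(C)C(=O)[C@@:6]1(C)[C@:7]([O:5]C)([O:1]C)[CH2:3]1` and ask yourself: which bonds have to be made, and which broken? Two have to be made, C7-C3 and C7-C6, and both start from C7. The step drawn here, read from left to right, is an addition of a singlet carbene to an alkene (cyclopropanation). What stands on the left? One partner is `C[O:5][C:7][O:1]C`, the carbene, and its carbon C7 has two bonds as drawn, each to the oxygen of a methoxy group, O5 on one side and O1 on the other. The other partner is `[CH2:3]=[C:6](C)C(=O)N(C)C`, the alkene, with its double bond between C3 and C6. C3 is a bare methylene end. C6 is the substituted end: it bears a methyl group and the dimethylamide group, joined through its carbonyl carbon. What has to break, then? No bond goes completely: C3-C6 drops to a single bond. Now look at the right-hand side. There you find one molecule, `COC1(OC)C[C@@]1(C)C(=O)N(C)C`, and it contains a three-membered ring. C3, C6 and C7 are the atoms of that ring. How many bonds does C7 have now? It has four. And the stereochemistry? C6 is the one stereocentre of the product, and the drawing shows a single enantiomer. The level is B3LYP-D3(BJ)/def2-SVP in the gas phase, for geometries and harmonic frequencies too; both reaction energies are differences between the separate, relaxed molecules of the two sides, product side less reactant side; throughout this class two molecules become one; free energies are for ideal gases at 298.15 K, each species at 1 atm. This step's reaction energy: -42.6 kcal/mol in electronic energy, -25.5 kcal/mol in free energy; the correction is +17.1 kcal/mol. The entropy term alone comes to +14.4 kcal/mol: the product is one molecule where two moved and turned freely, and that motion is now vibration; beside the entropy term stands +2.7 kcal/mol of zero-point energy and thermal enthalpy. Leaving the class aside and counting all 22,021 computed steps in which two molecules become one, none larger than 28 non-hydrogen atoms, +18.1 kcal/mol is the median correction, and from +16.1 kcal/mol to +19.7 kcal/mol lie four in five; for a similar step of a class not counted here: add 18.1 kcal/mol to its electronic reaction energy; margin 2.0 kcal/mol. The margin is too narrow for some kinds of joining, though, whose correction is only about 15 kcal/mol. +16.7 kcal/mol is the median correction of 134 counted steps of this one class; four in five of them lie from +16.1 kcal/mol to +17.2 kcal/mol; this step's own correction lies inside that range. To estimate the reaction energy in free energy of a further step of this class, add 16.7 kcal/mol to its electronic reaction energy and allow 0.6 kcal/mol, as far as that range reaches from the median; such a margin covers the correction alone and says nothing of how accurate either reaction energy is. For this step the coarser estimate is -24.5 kcal/mol, the computed value -25.5 kcal/mol: 1.0 kcal/mol away, inside the coarser rule's margin of 2.0 kcal/mol. By the class's median, -42.6 kcal/mol plus 16.7 kcal/mol, the estimate for this step is -25.9 kcal/mol: a gap of 0.4 kcal/mol to the computed -25.5 kcal/mol, inside the class's margin of 0.6 kcal/mol; on this step the class's rule is the closer of the two.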